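Start with the two partners as drawn. In `CCC[Se:9]CCC` the selenium atom Se9 carries a propyl chain on each side and nothing else. In `C[C:3](=[O:5])[O:1][OH:8]` the carbon C3 carries a methyl group, the doubly bonded oxygen O5 and the singly bonded oxygen O1; O1 is joined to a second oxygen, O8, and O8 carries the hydrogen H8.

The step as drawn is `CCC[Se:9]CCC.C[C:3](=[O:5])[O:1][OH:8]>>CCC[Se:9](CCC)=[O:8].C[C:3]([OH:5])=[O:1]`. The step drawn here, read from left to right, is an oxidation of a selenide to the selenoxide by a peracid. On the drawing, Se9-O8 forms and H8-O5 forms, while O8-H8 breaks and O8-O1 breaks. O8 ends up on selenium as a doubly bonded oxygen, and H8 ends up on O5. On the acid side, C3 keeps both of its oxygens: O1-C3 rises to a double bond and C3-O5 drops to a single bond. Still open are where the transition state lies, how high it stands and how the bonds are timed against each other.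

Barriers are counted from the complex of the two partners; unless something else is named they are given in electronic energy, in the gas phase, at B3LYP-D3(BJ)/def2-SVP. Charges are IAO charges and bond orders are Wiberg bond orders in the IAO basis. In the calculation, the atoms to watch are O8, Se9 and H8: at 2% of the stretch of the path in which the bonds change the electronic energy at B3LYP-D3(BJ)/def2-SVP in the gas phase is 6.3 kcal/mol above the complex of the two partners, with Se9-O8 at 2.62 Å (bond order 0.11), H8-O5 at 1.82 Å (0.08), O8-H8 at 0.99 Å (0.76), O8-O1 at 1.49 Å (0.87).

Where does the transition state lie? The transition state is reached at 28% of the stretch of the path in which the bonds change. How high does it stand? The computed climb comes to a 9.1 kcal/mol barrier above the complex of the two partners, in electronic energy at B3LYP-D3(BJ)/def2-SVP in the gas phase. Beside it, the calculation also gives a 16.9 kcal/mol barrier above the complex of the two partners, in electronic energy at ωB97M-V/def2-TZVP//B3LYP-D3(BJ)/def2-SVP in the gas phase. And how far have the bonds moved by then? The four forming and breaking bonds have made 20% of their change in bond order at the transition state, on average: by that measure (under 40% early, over 60% late) it is early; where it lies on the way, in per cent of the stretch, is another measure.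

The path has a single stage. Do the bonds change together or one after the other? Along the path O8-H8 lags behind O8-O1, and along the path H8-O5 lags behind Se9-O8. At which point of the stretch is each bond midway through its change? O8-O1 has made half of its change by 38% of the stretch of the path in which the bonds change, and Se9-O8 has made half of its change by 48% of that stretch. For the two bonds to H8, H8-O5 has made half of its change by 90% of that stretch, and O8-H8 has made half of its change by 91% of that stretch. How do those two bonds to H8 run against each other? Along the path H8-O5 and O8-H8 change together.

The atoms to look at now are H8, O5 and O8: at 99% of the stretch of the path in which the bonds change the electronic energy at B3LYP-D3(BJ)/def2-SVP in the gas phase is 15.4 kcal/mol below the complex of the two partners, with Se9-O8 at 1.78 Å (bond order 1.03), H8-O5 at 1.09 Å (0.60), O8-H8 at 1.45 Å (0.25), O8-O1 at 2.36 Å (0.03). From the point at 99% of that stretch the energy has 24.9 kcal/mol yet to fall to the minimum at the product end of the path. The whole path has a reaction energy between the minima at the two ends of the path, in electronic energy at B3LYP-D3(BJ)/def2-SVP in the gas phase that comes to -40.3 kcal/mol.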